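What has to happen to the bonds in `C[CH:4]=[O:5].[H]/N=[C:9](/C)[C:7]#C>>[H]/N=[C:9](/C)[O:5][C@H:4](C)[C:7]#C`, and how far does its barrier depend on the calculation behind it?

Here are the bonds by their labels: C7-C4 forms, C9-O5 forms, C9-C7 breaks, and C4-O5 drops to a single bond. A carbon-carbon bond forms, a carbon-oxygen bond forms, a carbon-carbon bond breaks and a carbon-oxygen double bond becomes a single bond: this step and the other members of its class, steps that start from two molecules, taken from a public data set and computed anew, share this pattern of bonds. The class takes in which changing bonds share an atom and leaves out all else in a structure; in size the members go up to 10 non-hydrogen atoms.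

Now look at the two molecules. The left one is acetaldehyde: C4 is its carbonyl carbon, carrying a methyl group and a hydrogen, and O5 is the carbonyl oxygen, bonded to C4 alone. The right one is an imine with a hydrogen on its nitrogen. Its imine carbon, C9, carries a methyl group and an ethynyl group, and that group is attached through C7, an alkyne carbon triple-bonded to a terminal carbon that bears a hydrogen. Both C4 and C9 begin as carbons with a double bond to a heteroatom, C4 to oxygen and C9 to nitrogen. The ethynyl group leaves C9 for C4, and O5 takes its place on C9. At the saddle point, C4, O5, C9 and C7 stand in a ring of four atoms. New in the product are the oxygen bridge between C9 and C4 and the stereocentre at C4, which now bears O5, C7, the methyl group and the hydrogen.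

Counted from the separated molecules: electronic energies, gas phase, geometries from B3LYP-D3(BJ)/def2-SVP throughout. The barrier of this step: 72.7 kcal/mol at B3LYP/def2-SVP; 66.6 kcal/mol at B3LYP-D3(BJ)/def2-SVP; the move, -6.1 kcal/mol. Its class, 73 steps computed alike, has a median of -5.4 kcal/mol for that change, with eight of ten from -7.3 kcal/mol to -4.3 kcal/mol: this step lies inside that span. Take the barrier at B3LYP/def2-SVP of a next step computed alike and add the median of its class; the barrier at B3LYP-D3(BJ)/def2-SVP should lie within 1.9 kcal/mol of that: of the steps counted, eight of ten or more bear that out. Left as it stands, this step's 72.7 kcal/mol at B3LYP/def2-SVP lies 6.1 kcal/mol from its barrier at B3LYP-D3(BJ)/def2-SVP; adding the median gives 67.3 kcal/mol and leaves 0.7 kcal/mol: within the allowance. This step belongs to the 73 steps counted.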